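Trifluoromethoxy member: `C[C:4]#[N+:3][S-:9].C[C:6](C)=[CH:2]OC(F)(F)F>>C[C:4]1=[N:3][S:9][C:6](C)(C)[C@@H:2]1OC(F)(F)F`

Cyanomethyl member: `C[C:4]#[N+:3][S-:9].C[C:6](C)=[CH:2]CC#N>>C[C:4]1=[N:3][S:9][C:6](C)(C)[C@@H:2]1CC#N`

Read from left to right, both reactions drawn here are of one class: each is a 1,3-dipolar cycloaddition of a nitrile sulfide to an alkene.

Same in both: the nitrile sulfide. Its C4 carries a methyl group and is triple-bonded to N3, N3 carries S9, and the formal charges are plus on N3 and minus on S9. The other partner is an alkene in each case, with C2 and C6 joined by the double bond. C6 carries two methyl groups; C2 carries one hydrogen and one further group. Two bonds form in both reactions: C4-C2 and S9-C6. Nothing is drawn as breaking outright, but C2-C6 drops to a single bond, and C4-N3, triple in the nitrile sulfide, is drawn double in the product. The one change between the reactions is the group on C2. In the trifluoromethoxy member it is trifluoromethoxy, attached through its oxygen; in the cyanomethyl member it is cyanomethyl, attached through its methylene carbon. Either way the group sits directly on a reacting atom, C2, which gains the bond to C4. Each product is a neutral five-membered ring of C4, N3, S9, C6 and C2, with the methyl group still on C4, the two methyl groups on C6, and the varied group and its hydrogen on C2, which is drawn as a stereocentre.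

At 1.0 kcal/mol or less a gap counts as too close to call; the zero of both barriers is the separated molecules; each structure is the one optimised in the gas phase, with the solvent model added by a single-point calculation; the numbers compared are electronic energies at B3LYP-D3(BJ)/def2-SVP.

In the gas phase, the trifluoromethoxy member has a barrier of 7.7 kcal/mol and the cyanomethyl member one of 5.7 kcal/mol: the two lie 2.0 kcal/mol apart, and the cyanomethyl member has the lower barrier.

The trifluoromethoxy member comes to a barrier of 9.6 kcal/mol in a conductor-like polarizable continuum model of toluene, the cyanomethyl member to one of 8.4 kcal/mol; the gap is 1.2 kcal/mol, and the lower barrier is the cyanomethyl member's.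

With the change of medium the trifluoromethoxy member's barrier moves by +1.9 kcal/mol and the cyanomethyl member's by +2.7 kcal/mol; the cyanomethyl member's barrier less the trifluoromethoxy member's makes a gap of -2.0 kcal/mol before the change and of -1.2 kcal/mol after, a move of 0.8 kcal/mol.

With 522 pairs of 364 reactions of this class counted, a single barrier moves by a median of 1.5 kcal/mol, the gap of a pair by a median of 0.3 kcal/mol, signs left aside; eight of ten gaps stay within 0.6 kcal/mol; where the gap is called in the gas phase, in 284 pairs, the order holds in the conductor-like model of toluene in 258, turns in none and is too close to call in 26; the count takes in this pair too.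

Turning to a further pair of the class, the gap in the conductor-like model of toluene is estimated as the gap in the gas phase, plus or minus 0.6 kcal/mol in eight cases of ten; a barrier by itself moves by 1.5 kcal/mol in the median, at least twice as far as a gap (0.3 kcal/mol); what is counted is what the change of medium does to a pair's gap, not the error of the continuum model.

Worked on this pair: a move of 0.8 kcal/mol, beyond the allowance of 0.6 kcal/mol; the pair's order holds: the cyanomethyl member has the lower barrier in the gas phase and in the conductor-like model of toluene.

How often such an estimate holds was counted on some computed cases of the class; for further cases it may hold less often.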